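In the reaction `Nc1nc(nc(n1)NC(=O)c1ccc(cc1)-[c:9]1[n:7][n:11][c:4](C)[n:1][n:2]1)-c1ccc(cc1)F.C1C[CH:6]=[CH:10]1>>[C@H:10]12[C@:4]3([N:1]=[N:2][C@:9]([N:7]=[N:11]3)([C@H:6]1CC2)c1ccc(cc1)C(=O)Nc1nc(N)nc(-c2ccc(F)cc2)n1)C`, the forecaster pictured the electron-poor ring of the substrate as the diene and the alkene of the cyclobutene as its partner. Read left to right, the step is a cycloaddition of an alkene to a tetrazine, as far as the bicycle that still holds nitrogen. In the drawn product, C9-C6 and C4-C10 are new bonds, C6-C10 drops to a single bond, and N1-N2 and N7-N11 rise to double bonds.

The forecaster reasoned that the filled orbital of the alkene would interact with a very low-lying empty orbital of the ring. It argued that the aryl substituent should lower that empty orbital a little and help the reaction. The forecaster assumed that the pinched geometry of the cyclobutene would reduce distortion. It reasoned that attractive dispersion between the partners should make an electronic barrier lower than a free-energy one, but it mistook the cause: dispersion lowers both, and the gap comes mainly from the entropy cost of bringing two molecules together. From these points the forecaster inferred a value for the barrier.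

The forecaster pictured an early transition state. It reasoned that pyramidalizing C9 would cost conjugation with its aryl ring; C4 should be easier to approach with only a methyl group. It also reasoned that bonding at C4 would push negative charge through the ring toward C9, where the aryl group could stabilize it. C4-C10 was therefore expected to be the shorter of the forming bonds, and C9-C6 was expected to be the longer.

Energies and geometries were obtained with OrbMol v2 (a neural network potential). The potential was fitted to ωB97M-V with def2-TZVPD. Geometries and energies both carry a correction from a small network trained on like steps at the potential's target DFT level. Numbers mean gas-phase electronic energy, counted from the separate molecules. For the step as a whole, the computation yields a -29.9 kcal/mol reaction energy, between the isolated, relaxed molecules of the two sides. Between the two sides stands a barrier that comes to 8.5 kcal/mol; the blind guess of 9.0 kcal/mol for the barrier lay 0.5 kcal/mol too high. One starting conformer stands behind the barrier.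

Next comes the electronic picture of the saddle point. GFN2-xTB supplied the Wiberg bond orders and the charges. The substrate has taken up electron density at the saddle point, and the cyclobutene has given up electron density at the transition state. The forming bonds carry a bond order of 0.28 for C9-C6 in the transition structure and a bond order of 0.31 for C4-C10. In the alkene unit, the saddle point has a bond order of 1.52 for C6-C10. Around C9, the ring shows a bond order of 1.24 for N2-C9 and a bond order of 1.23 for C9-N7. Around C4, it shows a bond order of 1.23 for C4-N1 and a bond order of 1.23 for C4-N11. The nitrogen-nitrogen bonds stand at a bond order of 1.54 for N1-N2 and a bond order of 1.54 for N7-N11.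

The product has C9-C6 at 1.55 Å at the end of the path and C4-C10 measuring 1.54 Å at the end of the path. Now the geometry of the saddle point. C9-C6 in the transition state, 2.17 Å, is longer than C4-C10, 2.12 Å. Concerning C9-C6, the blind forecast of 2.30 Å for C9-C6 at the saddle ended up 0.13 Å too long. The guess of 2.20 Å for C4-C10 was 0.08 Å too long.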